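Let us begin at the board with what the drawing itself tells us. The reaction as drawn is `C/[N+:5]([O-:1])=[CH:8]/C1CC1.C/[CH:7]=[CH:2]/CC#N>>C[N:5]1[O:1][C@@H:2](CC#N)[C@H:7](C)[C@H:8]1C1CC1`. On the left stands the nitrone `C/[N+:5]([O-:1])=[CH:8]/C1CC1`. Its nitrogen N5 carries a methyl group and the oxygen O1, with a formal positive charge on N5 and a formal negative charge on O1. N5 is double-bonded to C8, and C8 carries one hydrogen and a cyclopropyl group. Beside it stands the alkene `C/[CH:7]=[CH:2]/CC#N`. Its double bond joins C7 and C2. C7 carries a methyl group and one hydrogen; C2 carries one hydrogen and a methylene group, and that methylene group carries the cyano group. So each end of the alkene has one substituent, and the two substituents differ.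

The step drawn here, read from left to right, is a 1,3-dipolar cycloaddition of a nitrone to an alkene.

Two bonds form: C8-C7 and O1-C2. C8-N5 drops to a single bond, and C7-C2 drops to a single bond. The product, `C[N:5]1[O:1][C@@H:2](CC#N)[C@H:7](C)[C@H:8]1C1CC1`, holds a five-membered ring in which a nitrogen and an oxygen stand side by side. The cyclopropyl group, both methyl groups and the cyano group all stay on, and the drawing marks C2, C7 and C8 as stereocentres.

Now we walk the path, and our terms need fixing. Unless something else is named, barriers are counted from the complex of the two partners and given in electronic energy, in the gas phase, at B3LYP-D3(BJ)/def2-SVP. The charges are IAO charges and the bond orders are of Wiberg's kind, in the IAO basis.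

Our eyes go to the two pairs of atoms, C8 with C7 and O1 with C2. 26% into the stretch of the path in which the bonds change, the electronic energy at B3LYP-D3(BJ)/def2-SVP in the gas phase stands at 14.6 kcal/mol above the complex of the two partners; C8-C7 is 2.41 Å long (bond order 0.16), O1-C2 is 2.29 Å long (0.15).

Where does the transition state lie? The transition state comes at 50% of the stretch of the path in which the bonds change. In the calculation this transition state is endo, the reference group being the methyl group on C7.

How high does it stand? The calculation gives a 19.4 kcal/mol barrier above the complex of the two partners, in electronic energy at B3LYP-D3(BJ)/def2-SVP in the gas phase. Beside it we write a 22.7 kcal/mol barrier above the complex of the two partners, in electronic energy at ωB97M-V/def2-TZVP//B3LYP-D3(BJ)/def2-SVP in the gas phase.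

How far have the two forming bonds come at this saddle point? At the transition state the two forming bonds stand, on average, at 42% of their change in bond order; under 40% counts as early and over 60% as late, so it is central; the per cent of the stretch measures something else, the place on the way. The path runs in one stage.

We turn once more to the same pairs, C8 with C7 and O1 with C2. 96% into the stretch of the path in which the bonds change, the electronic energy at B3LYP-D3(BJ)/def2-SVP in the gas phase stands at 6.5 kcal/mol below the complex of the two partners; C8-C7 is 1.63 Å long (bond order 0.92), O1-C2 is 1.60 Å long (0.85).

The path goes on beyond the point at 96% of that stretch: the energy there is still 10.1 kcal/mol above the minimum at the product end of the path. The step as a whole has a reaction energy of -16.6 kcal/mol between the minima at the two ends of the path, in electronic energy at B3LYP-D3(BJ)/def2-SVP in the gas phase.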